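Two bonds have to break in `C[C:3]1=[CH:1][N:7](C)[C:9](=[O:2])[C:4]1=O>>C[C:3](/[CH:1]=[N:7]/C)=[C:4]=O.[C-:9]#[O+:2]`: N7-C9 and C9-C4. No bond forms between atoms that were apart. The step drawn here, read from left to right, is a loss of carbon monoxide from a pyrrole-2,3-dione to an imidoylketene.

What do the drawn structures ask of the atoms that stay? The ring of `C[C:3]1=[CH:1][N:7](C)[C:9](=[O:2])[C:4]1=O` has five atoms: C3, C1, N7, C9 and C4. C9 leaves it with O2, and C9-O2 ends as the triple bond of carbon monoxide. N7 keeps its methyl group and stays bonded to C1, and N7-C1 rises to a double bond. C3 keeps its methyl group. C3-C1 drops to a single bond and C4-C3 rises to a double bond, which gives the ketene end with its oxygen on C4. The open chain `C/N=C/C(C)=C=O` is what remains, beside `[C-]#[O+]`.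

How high is the saddle point between these two sides, and what does the whole step cost? The saddle point and the minima on both sides were optimised at B3LYP-D3(BJ)/def2-SVP, and every further level named here is a single point on those structures. The level is B3LYP-D3(BJ)/def2-SVP in the gas phase, the energies are given in electronic energy and a barrier is counted from the reactant at its lowest located minimum, unless something else is named. The saddle point carries a barrier that comes to 46.6 kcal/mol in electronic energy above the reactant at its lowest located minimum at B3LYP-D3(BJ)/def2-SVP in the gas phase. The separated products carry a reaction energy that comes to 39.3 kcal/mol in electronic energy between the separate, relaxed molecules of the two sides at B3LYP-D3(BJ)/def2-SVP in the gas phase.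

What do these two numbers become once the dispersion term is taken off and the basis set stays? The saddle point now carries a barrier that comes to 46.5 kcal/mol in electronic energy above the reactant at its lowest located minimum at B3LYP/def2-SVP//B3LYP-D3(BJ)/def2-SVP in the gas phase. For the products the calculation arrives at a reaction energy that comes to 35.3 kcal/mol in electronic energy between the separate, relaxed molecules of the two sides at B3LYP/def2-SVP//B3LYP-D3(BJ)/def2-SVP in the gas phase. With B3LYP-D3(BJ)/def2-SVP as the reference, B3LYP/def2-SVP//B3LYP-D3(BJ)/def2-SVP moves the barrier, counted from the reactant at its lowest located minimum, by no more than 0.1 kcal/mol, in electronic energy in the gas phase: the two values count as about the same.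

And with the dispersion term kept and the basis set exchanged? Now the saddle point stands at a barrier that comes to 43.8 kcal/mol in electronic energy above the reactant at its lowest located minimum at B3LYP-D3(BJ)/6-31G(d)//B3LYP-D3(BJ)/def2-SVP in the gas phase. The products come with a reaction energy that comes to 36.9 kcal/mol in electronic energy between the separate, relaxed molecules of the two sides at B3LYP-D3(BJ)/6-31G(d)//B3LYP-D3(BJ)/def2-SVP in the gas phase. With B3LYP-D3(BJ)/def2-SVP as the reference, B3LYP-D3(BJ)/6-31G(d)//B3LYP-D3(BJ)/def2-SVP gives a barrier, counted from the reactant at its lowest located minimum, that is 2.8 kcal/mol lower, in electronic energy in the gas phase.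

What does a different functional give on the original basis set? The loss of C9 with O2 then needs a barrier that comes to 54.4 kcal/mol in electronic energy above the reactant at its lowest located minimum at PBE0-D3(BJ)/def2-SVP//B3LYP-D3(BJ)/def2-SVP in the gas phase. The separated products stand at a reaction energy that comes to 48.5 kcal/mol in electronic energy between the separate, relaxed molecules of the two sides at PBE0-D3(BJ)/def2-SVP//B3LYP-D3(BJ)/def2-SVP in the gas phase. With B3LYP-D3(BJ)/def2-SVP as the reference, PBE0-D3(BJ)/def2-SVP//B3LYP-D3(BJ)/def2-SVP gives a barrier, counted from the reactant at its lowest located minimum, that is 7.8 kcal/mol higher, in electronic energy in the gas phase.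

What happens to those values when PBE0-D3(BJ)/def2-TZVP takes over on the optimised structures? The saddle point carries a barrier that comes to 49.7 kcal/mol in electronic energy above the reactant at its lowest located minimum at PBE0-D3(BJ)/def2-TZVP//B3LYP-D3(BJ)/def2-SVP in the gas phase. The products carry a reaction energy that comes to 40.0 kcal/mol in electronic energy between the separate, relaxed molecules of the two sides at PBE0-D3(BJ)/def2-TZVP//B3LYP-D3(BJ)/def2-SVP in the gas phase. With B3LYP-D3(BJ)/def2-SVP as the reference, PBE0-D3(BJ)/def2-TZVP//B3LYP-D3(BJ)/def2-SVP gives a barrier, counted from the reactant at its lowest located minimum, that is 3.1 kcal/mol higher, in electronic energy in the gas phase.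

One level remains: what does ωB97M-V/def2-TZVP give for the two ends of the question? The breaking of N7-C9 and C9-C4 comes with a barrier that comes to 45.3 kcal/mol in electronic energy above the reactant at its lowest located minimum at ωB97M-V/def2-TZVP//B3LYP-D3(BJ)/def2-SVP in the gas phase. The separated products come with a reaction energy that comes to 29.4 kcal/mol in electronic energy between the separate, relaxed molecules of the two sides at ωB97M-V/def2-TZVP//B3LYP-D3(BJ)/def2-SVP in the gas phase. With B3LYP-D3(BJ)/def2-SVP as the reference, ωB97M-V/def2-TZVP//B3LYP-D3(BJ)/def2-SVP gives a barrier, counted from the reactant at its lowest located minimum, that is 1.3 kcal/mol lower, in electronic energy in the gas phase.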